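`c1cncc([C:1](c2cccnc2)=[O+:6][O-:8])c1.C[OH:9]`

Two pyridine rings sit on the reacting carbon C1 of the left-hand molecule in this step: `c1cncc([C:1](c2cccnc2)=[O+:6][O-:8])c1.C[OH:9]>>C[O:9][C:1](c1cccnc1)(c1cccnc1)[O:6][OH:8]`. The step drawn here, read from left to right, is an addition of the O-H bond of a single water or alcohol molecule across a carbonyl oxide, computed in the gas phase.

Each ring is joined to C1 through a carbon that has one ring carbon between it and the ring nitrogen, and the two rings are identical as drawn. C1 carries no hydrogen. Its remaining partner is O6, drawn with a double bond. O6 has a formal positive charge and is also bonded to O8, which has a formal negative charge and no other neighbour. The second molecule on the left is methanol, where O9 holds a methyl group and H9.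

On the right stands a single molecule that contains every atom of the two on the left. C1-O9 forms, which puts a methoxy group on C1. O8-H9 forms and O9-H9 breaks: H9 passes from O9 to O8. C1-O6 drops to a single bond. C1 now has four neighbours: O9, O6 and one carbon from each pyridine ring, so two oxygens share this one carbon. O9 is bonded to the methyl carbon and C1. O6 links C1 to O8, and O8 carries the former H9, which makes a hydroperoxy group on C1. The formal charges on O6 and O8 are gone, and the product carries none anywhere.

Both levels are run on one set of geometries, from B3LYP-D3(BJ)/def2-SVP; reaction energies are differences between the separate, relaxed molecules of the two sides; the comparison is of electronic energies in the gas phase. This step's reaction energy reads -45.2 kcal/mol at M06-2X/def2-TZVP and -44.8 kcal/mol at ωB97M-V/def2-TZVP: a shift of +0.4 kcal/mol. Among the 124 steps counted for this class, shifts run from +0.6 kcal/mol to +2.2 kcal/mol in eight cases of ten, with a median of +1.6 kcal/mol; this step, one of those counted, lies under that span. For a further step of this class, its reaction energy at M06-2X/def2-TZVP plus 1.6 kcal/mol stands for the one at ωB97M-V/def2-TZVP, allowing 1.0 kcal/mol (how far that span reaches from its median); it is the shift's spread that the margin measures: how near either level comes to the true value is another matter; in this class the margin exceeds half of the median shift (1.0 kcal/mol against 1.6 kcal/mol): eight of ten counted steps shift the same way, by anything from +0.6 kcal/mol to +2.2 kcal/mol, so the rule gives the direction rather than the size. Applied to this step, the rule turns -45.2 kcal/mol into -43.6 kcal/mol (plus 1.6 kcal/mol); the calculation at ωB97M-V/def2-TZVP has -44.8 kcal/mol; the two values lie 1.2 kcal/mol apart, outside the margin; if the 1.6 kcal/mol is left out, the gap comes to 0.4 kcal/mol, which is less: this step fares better without the rule.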